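On seeing `C[N:1](O)[CH2:3][N:8]=[C:4](N)N` beside `C[N:1](O)[C:4](N)(N)[N:8]=[CH2:3]`, the forecaster thought of a shift of the methyl(hydroxy)amino group from one carbon to another. The drawn structures say what must happen. N1 carries a methyl group and a hydroxyl group and is bonded to the methylene carbon C3. C3 is bonded to N8, and N8 is doubly bonded to C4, which carries two amino groups. In the product N1-C4 is a new bond and C3-N1 is lost. C4-N8 drops to a single bond, and C3-N8 rises to a double bond. The four reacting atoms N1, C3, N8 and C4 make a ring of four atoms at the transition state. No proton moves and no fragment leaves.

How high would the climb be? The forecaster reasoned that a ring of four atoms would squeeze the angles at C3, N8 and C4 away from the values they like. It also reasoned that the conjugated unit around C4 would be given up for a saturated carbon bearing four nitrogens. The forecaster thought that the two amino groups would make C4 a poorer target for the lone pair of N1. The hydroxyl group on N1 was thought to take away some of the nucleophilic power of that nitrogen. From these points the forecaster concluded that the barrier should be high.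

What would the transition state look like? The forecaster assumed that the product would lie above the reactant, and it reasoned that the transition state should therefore be late. The forecaster pictured the new bond as already fairly short. The breaking bond was expected to be stretched beyond an ordinary single bond and to be the longer of the two.

Where do the two bonds stand at the saddle point? The path begins with a C3-N1 distance of 1.48 Å at the reactant end of the path and finishes with an N1-C4 distance of 1.49 Å at the product end of the path. For the forming bond the calculation gives an N1-C4 distance of 1.70 Å at the transition state. On this length, the forecast of 1.80 Å for N1-C4 came out 0.10 Å too long, which counts as a hit. For the breaking bond the calculation gives a C3-N1 distance of 1.84 Å. On this second length, the forecast of 2.05 Å for C3-N1 came out 0.21 Å too long.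

Which motion carries the molecule over the top? The saddle point has a single imaginary frequency of 402i cm-1. Within that mode, of the stretching of the two forming and breaking bonds in the imaginary mode, C3-N1 makes up 95%.

How far have the bonds come in terms of bond order? A word on definitions is needed here: the bond orders are of Wiberg's kind, in the IAO basis and the charges are IAO charges, at B3LYP-D3(BJ)/def2-SVP. The calculation gives an N1-C4 bond order of 0.67 at the transition state and a C3-N1 bond order of 0.57. The other two sides of the ring show a C4-N8 bond order of 1.13 and a C3-N8 bond order of 1.36. Set against the product values, N1-C4 has covered 73% of the way to its product bond order, while C3-N1 has covered 40% of the way to its product bond order. As for the sequence, along the path N1-C4 changes before C3-N1, and the path has a single stage. Over both bonds, the two forming and breaking bonds have made 56% of their change in bond order on average at the transition state. On the position of the transition state, the blind forecast that the transition state would be late does not hold: the transition state is central.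

What does the migrating nitrogen carry on the way? The calculation gives a charge of -0.11 e on N1 at the reactant end of the path and a charge of 0.01 e on N1 at the transition state. The carbon that receives it has a charge of 0.36 e on C4 at the reactant end of the path and a charge of 0.40 e on C4 at the transition state.

What remains is the energy, and a convention comes with it: barriers are counted from the minimum at the reactant end of the path; unless something else is named they are given in electronic energy, in the gas phase, at ωB97M-V/def2-TZVP//B3LYP-D3(BJ)/def2-SVP. Across the whole step the calculation gives a reaction energy of 15.5 kcal/mol in electronic energy between the minima at the two ends of the path at ωB97M-V/def2-TZVP//B3LYP-D3(BJ)/def2-SVP in the gas phase. At the level of the geometry itself the calculation gives a barrier of 57.4 kcal/mol in electronic energy above the minimum at the reactant end of the path at B3LYP-D3(BJ)/def2-SVP in the gas phase. A second functional on the same geometries gives a barrier of 59.4 kcal/mol in electronic energy above the minimum at the reactant end of the path at M06-2X/def2-TZVP//B3LYP-D3(BJ)/def2-SVP in the gas phase. The third calculation gives a barrier of 57.8 kcal/mol in electronic energy above the minimum at the reactant end of the path at ωB97M-V/def2-TZVP//B3LYP-D3(BJ)/def2-SVP in the gas phase. On the height of the climb, the blind forecast of 40.0 kcal/mol for the barrier in electronic energy above the minimum at the reactant end of the path at ωB97M-V/def2-TZVP//B3LYP-D3(BJ)/def2-SVP in the gas phase came out 17.8 kcal/mol too low.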